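In `COc1ccccc1[C@:4]1(C)[CH2:8][C:3](=O)[O:2]1>>COc1ccccc1[C:4](C)=[CH2:8].O=[C:3]=[O:2]` two bonds have to break, C8-C3 and C4-O2, and no bond forms between atoms that were apart. C8-C4 rises to a double bond, and O2-C3 rises to a double bond as well. All four changes belong to the same step. The reactant `COc1ccccc1[C@:4]1(C)[CH2:8][C:3](=O)[O:2]1` is a lactone whose ring has four atoms: C4, C8, C3 and O2, in that order around the ring. C3 is the carbonyl carbon, bonded to O2 and C8 within the ring and to an exocyclic oxygen by a double bond. C8 is a methylene group lying between C3 and C4. C4 carries four different groups: O2, C8, a methyl group and an aryl ring with a methoxy group ortho to the point of attachment, and it is the stereocentre of the reactant.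

The two bonds that break are opposite sides of the ring, so the ring comes apart into two fragments of two ring atoms each. One fragment holds C4 and C8, still bonded to each other. The other holds O2 and C3, with the exocyclic oxygen still on C3. The C4 and C8 fragment is the alkene `[CH2:8]=[C:4](C)c1ccccc1OC`, in which C8 is a methylene end and C4 bears the methyl group and the aryl ring. C4 is no stereocentre in this alkene. The O2 and C3 fragment is carbon dioxide, `O=[C:3]=[O:2]`, with C3 double-bonded to both oxygens. One molecule therefore gives two. The methyl group, the methoxy group and the aryl ring keep the bonds they have as drawn. What does it cost to reach the saddle point between the lactone and these two products?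

No structure was relaxed in a solvent: each number there rests on single points at the gas-phase geometries and is set against the gas phase; energies are electronic, at B3LYP-D3(BJ)/def2-SVP, the barrier counted from the minimum at the reactant end of the path; 0.5 kcal/mol or less counts as about the same. For this fragmentation the calculation gives a barrier of 27.4 kcal/mol in the gas phase. In acetonitrile the conductor-like model lowers the barrier by 6.7 kcal/mol and SMD lowers it by 5.3 kcal/mol. In toluene the conductor-like model lowers the barrier by 3.4 kcal/mol and SMD lowers it by 2.4 kcal/mol. Of the two solvents in the conductor-like model, acetonitrile gives the lower barrier, by 3.3 kcal/mol. By charge is meant the IAO charge. The labelled atoms are the ring atoms of the reactant as drawn, C3, C4, C8 and O2: C8-C3 and C4-O2 break at them, while C8-C4 and O2-C3 each rise to a double bond. The labelled atoms bear 0.24 e more charge, whatever its sign, at the transition state than at the reactant end of the path. Of every 100 steps computed alike whose labelled atoms bear over 0.10 e more charge, signs aside, at the transition state, acetonitrile in the conductor-like model lowers the barrier in 62, leaves it about the same in 21 and raises it in 17: this step is one of the 62 with the lower barrier; in SMD acetonitrile lowers this step's barrier. With the geometries unchanged, a better level, ωB97M-V/def2-TZVP, gives this step a gas-phase barrier of 34.6 kcal/mol.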